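As you read this step, look at the groups on the reacting atoms: `CC[C@@:3]1(C=O)[CH2:1][C:7](=O)[O:4]1>>CC[C:3](C=O)=[CH2:1].O=[C:7]=[O:4]`. The step drawn here, read from left to right, is a loss of carbon dioxide from a beta-lactone ([2+2] cycloreversion to an alkene).

What is the molecule on the left? It is a lactone whose four-membered ring holds C1, C3, O4 and C7. What sits on those atoms? C3 carries an ethyl group and a formyl group, C1 is a methylene carbon, and C7 bears the carbonyl oxygen of the lactone. And on the right? Two molecules stand there: the alkene `[CH2:1]=[C:3](C=O)CC`, an unsaturated aldehyde with a terminal methylene group at C1, and carbon dioxide, `O=[C:7]=[O:4]`, which is made up of C7, O4 and that carbonyl oxygen. Which bonds are gone? C1-C7 breaks, and C3-O4 breaks. What is new on the product side? C1-C3 rises to a double bond, and O4-C7 rises to a double bond.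

The level is B3LYP-D3(BJ)/def2-SVP in the gas phase, for geometries and harmonic frequencies too; in this class one molecule becomes two; both reaction energies are differences between the separate, relaxed molecules of the two sides, product side less reactant side. The correction of this step is -2.3 kcal/mol: its reaction energy is -13.3 kcal/mol in electronic energy and -15.6 kcal/mol with zero-point energy. Zero-point energy is what vibrations hold even at absolute zero; one molecule ends as two, so some vibrations have turned into free motion, and the product side holds less zero-point energy. Whatever the class, over 8,144 computed steps in which one molecule becomes two, the largest with 24 non-hydrogen atoms, -3.8 kcal/mol is the median correction, and from -5.0 kcal/mol to -2.4 kcal/mol lie four in five; for a step whose class is not counted, that gives: electronic reaction energy less 3.8 kcal/mol, margin 1.4 kcal/mol. Narrowed to this class (172 counted steps) the median correction is -2.6 kcal/mol and four in five fall between -3.2 kcal/mol and -2.3 kcal/mol; this step lies at the upper end of that range. For a further step of the class: take 2.6 kcal/mol off its electronic reaction energy to obtain the one with zero-point energy; margin 0.6 kcal/mol, that range's farthest reach from its median; the two margins come from how far the corrections scatter; the error of the level itself is in neither. On this step, by the count of molecules alone, -13.3 kcal/mol less 3.8 kcal/mol gives -17.1 kcal/mol, 1.5 kcal/mol from the computed -15.6 kcal/mol: outside the count's margin of 1.4 kcal/mol. The class's rule on this step: -13.3 kcal/mol less 2.6 kcal/mol gives -15.9 kcal/mol, 0.3 kcal/mol from the computed -15.6 kcal/mol, inside the class's margin of 0.6 kcal/mol; the nearer estimate is the class's.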